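`Cl[C:4]#[N+:6][O-:9].CS[CH:5]=[CH2:8]>>CS[C@H:5]1[C:4](Cl)=[N:6][O:9][CH2:8]1`

`CC[C:4]#[N+:6][O-:9].CS[CH:5]=[CH2:8]>>CC[C:4]1=[N:6][O:9][CH2:8][C@@H:5]1SC`

Taken from left to right as drawn, the one reaction is a 1,3-dipolar cycloaddition of a nitrile oxide to an alkene and so is the other.

One group separates these two drawings: the chloro member has a chlorine atom on C4, and the ethyl member has an ethyl group there. The left-hand side of each reaction holds two molecules: the nitrile oxide, with C4 triply bonded to N6 and N6 bonded to O9, and methyl vinyl sulfide, with its double bond between C5 and C8 and the sulfur on C5. The right-hand side holds one molecule, a five-membered ring of C4, C5, C8, O9 and N6. Two bonds are new in it: C4-C5 and O9-C8. No link between two atoms is gone. C4-N6 is double on the right-hand side and triple on the left, C5-C8 drops to a single bond, and the charges drawn on N6 and O9 are gone. The changed group sits directly on C4, an atom whose bonds change, on both sides of each reaction.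

What is compared throughout is the electronic reaction energy at B3LYP-D3(BJ)/def2-SVP; structures are not part of the comparison: reactants and products are the gas-phase ones in both media; one definition serves both members: right-hand side less left-hand side, taken between the separate, relaxed molecules of the two sides; which member has the lower, that is the more negative, reaction energy is said only for differences above 1.0 kcal/mol.

The reaction energies in the gas phase are -51.8 kcal/mol (the chloro member) and -42.1 kcal/mol (the ethyl member): a difference of 9.7 kcal/mol, and the chloro member lies lower.

For the reaction energy in a conductor-like polarizable continuum model of toluene the calculation returns -52.1 kcal/mol for the chloro member and -41.6 kcal/mol for the ethyl member, so that the chloro member lies 10.5 kcal/mol lower.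

The difference, the ethyl member's reaction energy less the chloro member's, is itself a reaction energy: that of a formal exchange, the ethyl member's reaction run forwards and the chloro member's run backwards.

As the medium changes, the chloro member's reaction energy shifts by -0.3 kcal/mol, the ethyl member's by +0.5 kcal/mol; that takes the difference from +9.7 kcal/mol to +10.5 kcal/mol: a change of 0.8 kcal/mol.

From 961 reactions of this class 865 pairs were formed and counted: one reaction energy shifts by 0.4 kcal/mol and a pair's difference by 0.3 kcal/mol (median sizes); in eight pairs out of ten the difference changes by 0.7 kcal/mol at most; 624 pairs can be ranked in the gas phase, and in the conductor-like model of toluene the ranking is unchanged in 589, reversed in none and lost, as too close, in 35; that count includes this pair.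

For a pair of the class that was not counted, estimate the difference in the conductor-like model of toluene by the one in the gas phase; eight times out of ten the two lie within 0.7 kcal/mol; the ranking is kept in 589 of 624 ranked pairs; for a single reaction energy the median shift is 0.4 kcal/mol, above the difference's 0.3 kcal/mol yet under two times that; whether the continuum model is right in itself, these counts do not say.

Carried over unchanged, this pair's difference would be off by 0.8 kcal/mol, outside the 0.7 kcal/mol allowed; the ranking is the same both times: the chloro member lies lower in the gas phase and in the conductor-like model of toluene.

How often such an estimate holds was counted on some computed cases of the class; for further cases it may hold less often.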